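The bonds to be made and broken are named by the atom labels of `[CH:9]#[N+:6][NH-:7].CC[C:5](C)=[CH2:8]>>CC[C@:5]1(C)[CH:9]=[N:6][NH:7][CH2:8]1`. The step drawn here, read from left to right, is a 1,3-dipolar cycloaddition of a nitrile imine to an alkene. C9-C5 and N7-C8 are the two bonds that form, and no bond breaks outright. One reactant, the nitrile imine `[CH:9]#[N+:6][NH-:7]`, is a chain of three heavy atoms, C9, N6 and N7. C9 carries one hydrogen and is tied to N6 by a triple bond. N6 bears a formal positive charge, carries no hydrogen and holds a single bond to N7. N7 carries one hydrogen and a formal negative charge. The two ends of this chain, C9 and N7, bear no substituent beyond their hydrogens. The other reactant, the alkene `CC[C:5](C)=[CH2:8]`, has its double bond between C5 and C8. C8 is a methylene end with two hydrogens. C5 carries a methyl group and an ethyl group, and both of these substituents of the alkene stand on that one carbon. The pairing as drawn is C9 with C5, the substituted end, and N7 with C8, the methylene end. C9-N6 drops to a double bond, and C5-C8 drops to a single bond. N6-N7 is drawn as a single bond on both sides of the arrow. The product, `CC[C@:5]1(C)[CH:9]=[N:6][NH:7][CH2:8]1`, is a neutral ring of five atoms, closed by the two new bonds. In it C5 bears the methyl group, the ethyl group, C8 and C9, and it carries a stereo mark that the alkene does not have. Both barriers count from the separated molecules, at B3LYP-D3(BJ)/def2-SVP in the gas phase, with geometries and harmonic frequencies of that level; in this class two molecules meet at the saddle point. The energy that vibrations keep at absolute zero, the zero-point energy, differs between starting point and saddle point: that difference is added. In electronic energy 8.2 kcal/mol, with zero-point energy 9.5 kcal/mol: this reaction's correction comes to +1.3 kcal/mol. 176 reactions counted for the class: a median correction of +1.4 kcal/mol, four in five between +0.8 kcal/mol and +1.6 kcal/mol. What to try on a further reaction of the class: add 1.4 kcal/mol, allow a margin of 0.6 kcal/mol; at least four cases in five stayed inside that. Here: 9.6 kcal/mol by the sum, 9.5 kcal/mol by the calculation: 0.1 kcal/mol apart, inside the margin.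

How often such an estimate holds was counted on some computed cases of the class; for further cases it may hold less often.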